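I read the drawn structures before anything else. The amino member is `C/[N:9]=[C:2](\O)[CH2:6][C:1](N)=O`, the hydroxy member is `C/[N:9]=[C:2](\O)[CH2:6][C:1](=O)O`. In both reactants C1 is a carbonyl carbon bonded to the methylene carbon C6. C6 is bonded to C2. C2 bears a hydroxyl group and is double-bonded to N9, and N9 bears a methyl group. The one thing that varies is the group on C1: an amino group in one member, a hydroxyl group in the other. It sits directly on a reacting atom.

Now the products, `C[N:9]([C:1](N)=O)[C:2](O)=[CH2:6]` and `C[N:9]([C:1](=O)O)[C:2](O)=[CH2:6]`. C1-N9 forms. C6-C1 breaks. C6-C2 rises to a double bond, and C2-N9 drops to a single bond. The reacting atoms C1, C6, C2 and N9 make a ring of four atoms at the saddle point. I commit to that reading: an acyl group on carbon in the reactant, on nitrogen in the product.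

What would one expect from the structures alone? The forecaster reasoned that the difference should rest on C1 alone, since the attacking nitrogen and the departing carbon were the same in both members. It reasoned that the amino group would donate strongly into the carbonyl and should leave C1 reluctant to accept N9. The forecaster thought that the hydroxyl group would donate weakly and pull electrons inductively, so that C1 should accept the nitrogen readily. It therefore expected the hydroxy member to have the easier climb, and it expected the gap to be small.

Now I need energies, and I fix the convention: barriers are counted from the reactant as the data set optimised it on its own; unless something else is named they are given in electronic energy, in the gas phase, at B3LYP-D3/TZVP. The energies are the RGD1 data set's own, at B3LYP-D3/TZVP; the set assigned each saddle point to its reaction with a trained classifier and reports no path followed from any of them at a DFT level; bond orders and charges are ours, at B3LYP-D3(BJ)/def2-SVP on the data set's geometries.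

On which member sits where: the blind forecast that the hydroxy member would have the lower barrier holds: the barrier in electronic energy at B3LYP-D3/TZVP in the gas phase (above the reactant as the data set optimised it on its own) for the hydroxy member, 52.2 kcal/mol, is lower than that for the amino member, 59.2 kcal/mol. The calculation gives the difference directly: the barrier in electronic energy at B3LYP-D3/TZVP in the gas phase (above the reactant as the data set optimised it on its own) of the hydroxy member lies 7.0 kcal/mol below that of the amino member. On the size of the gap: the blind forecast of 3.0 kcal/mol for the gap by which the hydroxy member would lie below the other, both barriers taken in electronic energy at B3LYP-D3/TZVP in the gas phase (above the reactant as the data set optimised it on its own), came out 4.0 kcal/mol too small.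

Next I ask where the two reactions come out. The calculation finds that the reaction energy in electronic energy at B3LYP-D3/TZVP in the gas phase (between the molecules of the two sides, each as the data set optimised it on its own) for the amino member, 9.3 kcal/mol, and that for the hydroxy member, 8.4 kcal/mol, are about the same.

Now the saddle points themselves. A word on the quantities I use: the charges are IAO charges and the bond orders are of Wiberg's kind, in the IAO basis, at B3LYP-D3(BJ)/def2-SVP on the data set's geometries. The group stands on C1. I ask about C1-N9 and C6-C1, the two bonds that C1 takes part in. For both members the calculation finds that the two members are about the same in the share of its change in bond order that C1-N9 has made, the share of its change in bond order that C6-C1 has made and the charge on N9, all at the transition state. For the hydroxy member alone there is a further fact: at the transition state of the hydroxy member, C6-C1 is less advanced than C1-N9.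

I turn to what differs. C1 carries the varied group, and the calculation finds that the charge on C1 at the transition state of the amino member, 0.48 e, is more negative than that at the transition state of the hydroxy member, 0.55 e. The other atom of the breaking bond is C6, and there the charge on C6 at the transition state of the hydroxy member, -0.51 e, is more positive than that at the transition state of the amino member, -0.55 e.

Does the charge on C6 go along with the barrier in this pair?

In this pair the lower barrier in electronic energy at B3LYP-D3/TZVP in the gas phase goes with the less negative charge on C6 at the transition state.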